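Let us put the step on the board: `[C:3](C(=O)N1CC(n2c3c(cccn3)c(-c3ccc(C(F)(F)F)cc3)n2)C1)(F)=[CH2:4].F[C:9](F)F>>O=C(N1CC(C1)n1nc(c2c1nccc2)-c1ccc(cc1)C(F)(F)F)[C:3]([CH2:4][C:9](F)(F)F)F`. C4-C9 forms, and no bond breaks. C4-C3 drops to a single bond. What happens here is an addition of a carbon radical to the unsubstituted end of an alkene that bears a carbonyl group.

Now the neighbours of the reacting atoms. C4 carries two hydrogens and is joined to C3. C3 bears a fluorine and the carbonyl group. The nitrogen of that carbonyl group belongs to a four-membered ring. In the trifluoromethyl radical, C9 bears three fluorines and the unpaired electron. In the product the unpaired electron stands on C3, which keeps its fluorine and its carbonyl group.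

That leaves us three questions. How far apart are C4 and C9 at the transition state? How much has C4-C3 stretched there? How large is the barrier, and where does the energy of the product lie?

For the two carbons we have a C4-C9 separation of 2.50 Å in the transition structure, alongside C4-C3 measuring 1.33 Å at the saddle. We set the other two pictures beside these lengths. The substrate shows C4-C3 measuring 1.32 Å at the reactant end. The product shows C4-C3 of length 1.48 Å at the product end and C4-C9 measuring 1.52 Å at the product end.

Now we can turn to the energy. Behind both energies and geometries stands a neural network potential, OrbMol v2. For what comes next, gas-phase electronic energy is meant, measured from the partners' complex. How high, then? In the calculation we have a barrier that comes to 2.6 kcal/mol. The step as a whole comes out with a reaction energy that comes to -40.2 kcal/mol from one end of the path to the other. The start is one located arrangement of the partners, in one conformer, which need not be the lowest. The potential aims to copy ωB97M-V in def2-TZVPD.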